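Question: how high is the barrier of this step, and what other numbers can be quoted for one and the same saddle point?

Answer: the structures show which groups stand at the reacting atoms in `CC[CH:7]=[N+:1]=[N-:6].COC(OC)[C:5]#[CH:4]>>CC[C@H:7]1[N:1]=[N:6][CH:4]=[C:5]1C(OC)OC`. On the left, C7 carries an ethyl group and one hydrogen and is joined to N1, which bears the formal positive charge, while the terminal N6 bears the formal negative charge. In the other reactant, C5 carries a carbon with two methoxy groups, and C4 at the end of the triple bond carries one hydrogen.

Two bonds form, C7-C5 and N6-C4. Each end of the nitrogen chain therefore finds one carbon of the triple bond: the carbon with the ethyl group joins the substituted alkyne carbon, and the terminal nitrogen joins the alkyne carbon with the hydrogen. The product is a ring of five atoms, in the sequence C7, N1, N6, C4, C5, and it carries no formal charges. C7-N1 drops to a single bond, and C5-C4, a triple bond on the left, stands as a double bond in the ring. C7 is a stereocentre in the product as drawn.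

As drawn, from left to right, this step is a 1,3-dipolar cycloaddition of a diazo compound to an alkyne.

How high does the saddle point between these structures stand? Unless something else is named, barriers are counted from the separated molecules and given in electronic energy, in the gas phase, at ωB97M-V/def2-TZVP//B3LYP-D3(BJ)/def2-SVP. On that footing the calculation arrives at a barrier that comes to 11.2 kcal/mol in electronic energy above the separated molecules at ωB97M-V/def2-TZVP//B3LYP-D3(BJ)/def2-SVP in the gas phase.

What becomes of that number when the structures stay and the level of theory changes? Keeping the structures of the saddle point and of the minima on both sides as B3LYP-D3(BJ)/def2-SVP gave them, the barrier in electronic energy above the separated molecules in the gas phase is 7.7 kcal/mol at B3LYP-D3(BJ)/def2-SVP, 8.9 kcal/mol at M06-2X/6-31G(d), 12.5 kcal/mol at M06-2X/def2-TZVP and 11.2 kcal/mol at ωB97M-V/def2-TZVP.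

Each shift can also be counted against the level that supplied the geometries. In electronic energy in the gas phase, the change from B3LYP-D3(BJ)/def2-SVP to M06-2X/6-31G(d)//B3LYP-D3(BJ)/def2-SVP raises the barrier, counted from the separated molecules, by 1.2 kcal/mol. Likewise, in electronic energy in the gas phase, the change from B3LYP-D3(BJ)/def2-SVP to M06-2X/def2-TZVP//B3LYP-D3(BJ)/def2-SVP raises the barrier, counted from the separated molecules, by 4.8 kcal/mol.

Where does the step lead? The ring closure shows a reaction energy of -54.2 kcal/mol in electronic energy between the minima at the two ends of the path at B3LYP-D3(BJ)/def2-SVP in the gas phase. It also shows a reaction energy of -58.3 kcal/mol in electronic energy between the minima at the two ends of the path at ωB97M-V/def2-TZVP//B3LYP-D3(BJ)/def2-SVP in the gas phase.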